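Both reactions start from ammonia borane, `[BH3-:5][NH3+:3]`, in which B5 carries H5 and N3 carries H3. The partner is an imine: `C/[N:1]=[CH:7]/c1cccc(Cl)c1` in one member and `C/[CH:7]=[N:1]/C` in the other. In each imine, N1 bears a methyl group and C7 bears one hydrogen. The remaining group on C7 is a 3-chlorophenyl ring in one member and a methyl group in the other. H5 passes from B5 to C7, and H3 passes from N3 to N1. H5-C7 and H3-N1 form, B5-H5 and H3-N3 break, and C7-N1 drops to a single bond. The group that varies therefore sits directly on an atom that gains a bond.

From these structures, the forecaster reasoned that the boron-bound hydrogen would arrive as a hydride and, mistakenly, that it would leave negative charge on C7, whereas hydride addition to an imine leaves that charge on the nitrogen. On that mistaken premise, it argued that the aromatic ring would delocalize the supposed charge on C7. It reasoned that the chlorine would make C7 more electrophilic. The methyl group was expected to make C7 less electrophilic. The forecaster concluded that the electronic effect would give the 3-chlorophenyl member the lower barrier. It also guessed how wide the gap would be.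

Unless something else is named, an energy here is an electronic energy at ωB97M-V/def2-TZVP on geometries from B3LYP-D3(BJ)/def2-SVP in the gas phase, and a barrier is counted from the separated molecules. The blind forecast that the 3-chlorophenyl member would have the lower barrier does not hold: the barrier in electronic energy above the separated molecules at ωB97M-V/def2-TZVP//B3LYP-D3(BJ)/def2-SVP in the gas phase for the methyl member, 12.7 kcal/mol, is lower than that for the 3-chlorophenyl member, 13.8 kcal/mol. For the size of the gap, the blind forecast of 3.0 kcal/mol for the gap by which the 3-chlorophenyl member would lie below the other, both barriers taken in electronic energy above the separated molecules at ωB97M-V/def2-TZVP//B3LYP-D3(BJ)/def2-SVP in the gas phase, came out 4.1 kcal/mol too large. Between the two members, the barrier in electronic energy above the separated molecules at ωB97M-V/def2-TZVP//B3LYP-D3(BJ)/def2-SVP in the gas phase of the 3-chlorophenyl member lies 1.1 kcal/mol above that of the methyl member.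

Now the transition states. Charges are IAO charges and bond orders are Wiberg bond orders in the IAO basis, at B3LYP-D3(BJ)/def2-SVP. The transition state is early in both members.

The changed group stands on C7. The next transfer to ask about is that of H5, from B5 to C7. At the transition state of the methyl member, B5-H5 and H5-C7 are about equally far along.

Then comes the transfer of H3 from N3 to N1. At the transition state of the methyl member, H3-N3 and H3-N1 are about equally far along, and at the transition state of the 3-chlorophenyl member, H3-N3 and H3-N1 are about equally far along.

The remaining distances and charges can be taken as a group: the two members are about the same in the H3-N1 distance, the H5-C7 distance, the H3-N3 distance, the B5-H5 distance, the charge on H3, the charge on N3, the charge on B5, the charge on H5 and the charge on N1, all at the transition state. C7, the atom that bears the changed group, shows a charge of 0.08 e on C7 at the transition state of the methyl member beside a charge of 0.06 e on C7 at the transition state of the 3-chlorophenyl member.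

Each step ends at the amine and the boron-nitrogen product `BN`. The methyl member comes to a reaction energy for the methyl member of -26.8 kcal/mol in electronic energy between the separate, relaxed molecules of the two sides at ωB97M-V/def2-TZVP//B3LYP-D3(BJ)/def2-SVP in the gas phase. The 3-chlorophenyl member comes to a reaction energy for the 3-chlorophenyl member of -25.8 kcal/mol in electronic energy between the separate, relaxed molecules of the two sides at ωB97M-V/def2-TZVP//B3LYP-D3(BJ)/def2-SVP in the gas phase.

Finally, the barrier in electronic energy above the separated molecules at B3LYP-D3(BJ)/def2-SVP in the gas phase for the 3-chlorophenyl member, 6.8 kcal/mol, is higher than that for the methyl member, 5.2 kcal/mol.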